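The forecaster thought first of a four-centre exchange, in which everything would have to pass through one small ring of reacting atoms. What do the drawn structures themselves say? The reaction is `C[N:5]=[C:8]=O.C=[CH:2][O:1]C>>C=[CH:2][N:5](C)[C:8](=O)[O:1]C`, and partner A is `C=[CH:2][O:1]C`, which bears O1 and C2, and partner B is `C[N:5]=[C:8]=O`, which bears N5 and C8. C2-N5 forms, O1-C8 forms, and C2-O1 breaks. The methoxy group leaves the vinyl carbon and ends on the carbon between nitrogen and oxygen, while the nitrogen takes its place on C2.

How high should such a step lie? The forecaster reasoned that a ring of this size would give poor overlap between the two partners. It thought that the methoxy group would be a poor leaving group from a vinyl carbon. It reasoned that C2 would not be activated toward attack by a nucleophile, and that the nitrogen would be only a middling nucleophile. The forecaster judged that the ether oxygen and the methyl group on nitrogen would help only slightly. The forecaster concluded that the climb would be costly.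

Where along the way should the saddle point sit? The forecaster argued that the product should be a stable one, which would push the saddle toward the reactant side. It reasoned that breaking a strong carbon-oxygen bond while the carbon-nitrogen bond was still forming would pull it back. The forecaster concluded that the saddle would be central. For the geometry, the forecaster pictured the forming bond to nitrogen and the breaking bond to oxygen as stretched to the same length.

What has to be known before any of this can be weighed? To begin with, whether the stationary point is a true saddle and what moves in it. The optimised structure has a ring of four reacting atoms and a single imaginary frequency of 625i cm-1. Within that motion, C2-N5 makes up 45% of the stretching of the three forming and breaking bonds in the imaginary mode, and C2-O1 makes up 33% of the stretching of the three forming and breaking bonds in the imaginary mode.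

Next, how long is the new bond to nitrogen at that point? The calculation finds C2-N5 measuring 1.85 Å at the transition state, on the way to C2-N5 measuring 1.41 Å at the product end of the path. The blind forecast of 1.95 Å for C2-N5 at the transition state is 0.10 Å longer than the calculated value and counts as a hit.

And the bond that has to go? It starts as C2-O1 measuring 1.35 Å at the reactant end of the path, and the saddle point shows C2-O1 measuring 1.59 Å at the transition state. On this distance, the forecast of 1.95 Å for C2-O1 is 0.36 Å longer than the calculated value. For the other bond at O1, O1-C8 at the transition state, 1.61 Å, and C2-O1, 1.59 Å, are about the same.

Lengths alone do not tell how much bonding has changed, so a second yardstick is needed: bond orders are Wiberg bond orders in the IAO basis and charges are IAO charges, at B3LYP-D3(BJ)/def2-SVP. By that yardstick the computed structure carries a bond order of 0.47 for C2-N5 at the transition state and a bond order of 0.66 for C2-O1. In terms of progress, C2-N5 stands at 43% of its change in bond order, and C2-O1 stands at 40% of its change in bond order. On average the three forming and breaking bonds stand at 46% of their change in bond order. As to the place of the saddle on the path, the blind forecast that the transition state would be central holds: this is a central transition state.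

Does charge pass between the two molecules on the way? Partner A has given up 0.06 e of charge at the transition state.

What remains is the height, and a height means nothing until its convention is fixed: the level is ωB97M-V/def2-TZVP//B3LYP-D3(BJ)/def2-SVP in the gas phase and the energies are given in electronic energy, unless something else is named; a barrier is counted from the complex of the two partners. The two ends of the path are joined by a -21.5 kcal/mol reaction energy in electronic energy between the minima at the two ends of the path at ωB97M-V/def2-TZVP//B3LYP-D3(BJ)/def2-SVP in the gas phase. Between them stands a barrier of 56.2 kcal/mol in electronic energy above the complex of the two partners at ωB97M-V/def2-TZVP//B3LYP-D3(BJ)/def2-SVP in the gas phase. Against that number, the blind forecast of 44.0 kcal/mol for the barrier in electronic energy above the complex of the two partners at ωB97M-V/def2-TZVP//B3LYP-D3(BJ)/def2-SVP in the gas phase lies 12.2 kcal/mol under the calculated value.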